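Read as drawn, the reactant `COC(=O)c1ccc(/[CH:2]=[CH:7]/[CH2:6][B:5](F)F)cc1` has a chain of three carbons at its centre. C6 is a methylene carbon and carries B5, which bears two fluorine atoms. C7 is the middle carbon of the chain and is double-bonded to C2. C2 carries a benzene ring, and a methyl ester group sits at the para position of that ring. The whole step as drawn is `COC(=O)c1ccc(/[CH:2]=[CH:7]/[CH2:6][B:5](F)F)cc1>>COC(=O)c1ccc([C@@H:2]([CH:7]=[CH2:6])[B:5](F)F)cc1`. In the product `[CH2:6]=[CH:7][C@@H:2]([B:5](F)F)c1ccc(C(=O)OC)cc1`, B5 sits on C2, next to the ring, and C6 is a methylene end. B5-C2 forms and B5-C6 breaks. C7-C2 drops to a single bond, and C6-C7 rises to a double bond. The step drawn here, read from left to right, is a 1,3-borotropic shift of an allylboron compound.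

The forecaster reasoned that the empty orbital on boron could bridge both ends of the allyl unit at once. It concluded that making and breaking the two bonds to boron would not be separable, and that they would run together through a single transition state in one continuous stage. The forecaster assumed that the two fluorine atoms would donate into the empty orbital and raise the barrier. The forecaster reasoned that the conjugation of the ring with the C7-C2 double bond would be lost on going to the product, and that the step would therefore be uphill. The forecaster argued that an uphill step should have a transition state resembling the product, lying late on the path. The forecaster inferred its barrier estimate from the dampened boron and the lost conjugation.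

To follow the path, two conventions are needed. The level is B3LYP-D3(BJ)/def2-SVP in the gas phase and the energies are given in electronic energy, unless something else is named; a barrier is counted from the minimum at the reactant end of the path. By bond order is meant the Wiberg bond order in the IAO basis, by charge the IAO charge.

The atoms to watch along the path are B5, C2 and C6: at 26% of the stretch of the path in which the bonds change the electronic energy at B3LYP-D3(BJ)/def2-SVP in the gas phase is 18.3 kcal/mol above the minimum at the reactant end of the path, with B5-C2 at 2.30 Å (bond order 0.15), B5-C6 at 1.59 Å (0.89). Where does the transition state lie? The transition state lies at 58% of the stretch of the path in which the bonds change. The climb to that saddle point comes out as a barrier in electronic energy above the minimum at the reactant end of the path at ωB97M-V/def2-TZVP//B3LYP-D3(BJ)/def2-SVP in the gas phase that comes to 31.5 kcal/mol. Beside it stands a barrier in electronic energy above the minimum at the reactant end of the path at B3LYP-D3(BJ)/def2-SVP in the gas phase that comes to 32.7 kcal/mol. The blind forecast of 24.0 kcal/mol for the barrier in electronic energy above the minimum at the reactant end of the path at B3LYP-D3(BJ)/def2-SVP in the gas phase came out 8.7 kcal/mol too low. On the position of the saddle point by bond order, the blind forecast that the transition state would be late does not hold: the two forming and breaking bonds have made 53% of their change in bond order at the transition state, on average: by that measure (under 40% early, over 60% late) it is central; where it lies on the way, in per cent of the stretch, is another measure. As for the sequence of the changes in the two bonds to boron, the blind forecast that the two bonds would change together along the path is left without a verdict here. The forecast that the path would run in one stage holds: the path has a single stage.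

The bonds to read again are B5-C2 and B5-C6: at 98% of the stretch of the path in which the bonds change the electronic energy at B3LYP-D3(BJ)/def2-SVP in the gas phase is 16.1 kcal/mol above the minimum at the reactant end of the path, with B5-C2 at 1.58 Å (bond order 0.88), B5-C6 at 2.48 Å (0.10). At 98% of that stretch the path is not yet at its end: the energy there lies 9.1 kcal/mol above the minimum at the product end of the path. The step has a reaction energy of 7.0 kcal/mol in electronic energy between the minima at the two ends of the path at B3LYP-D3(BJ)/def2-SVP in the gas phase.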